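What has to happen to the bonds in `[H]/N=[C:9](/[N:7]=[CH:3]\C)[N:6](N)N>>C[CH:3]([N:7]=[C:9]=N)[N:6](N)N`, and what does the calculation find for the barrier of this step?

N6-C3 has to be made and N6-C9 has to be broken. What changes in this step is this: a carbon-nitrogen bond forms, a carbon-nitrogen bond breaks, a carbon-nitrogen single bond becomes a double bond and a carbon-nitrogen double bond becomes a single bond; the class of this step holds steps that start from one molecule, taken from a public data set and computed anew, that share one pattern of such changes with it. In the steps of one class the same bonds change and the same ones share an atom; the members have at most 10 non-hydrogen atoms.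

The reactant is an open chain of atoms. C9 stands at its centre and bears three nitrogens: N6 and N7 through single bonds, and a third nitrogen, carrying one hydrogen, through a double bond. N7 is the link between C9 and C3, and it is joined to C3 by a double bond. C3 carries one hydrogen and a methyl group. N6 carries two amino groups and has no hydrogen of its own. Across N7, C3-N7 drops to a single bond and C9-N7 rises to a double bond. At the saddle point N6, C3, N7 and C9 are the reacting atoms, and they form a ring of four atoms. In the product the new bond joins N6 to C3, which now bears N6, N7, a hydrogen and the methyl group, and C9 now stands between two nitrogens, with a double bond to each.

Counted from the minimum at the reactant end of the path: electronic energies, gas phase, geometries from B3LYP-D3(BJ)/def2-SVP throughout. From B3LYP/def2-SVP to B3LYP-D3(BJ)/def2-SVP this step's barrier goes from 51.5 kcal/mol to 50.2 kcal/mol: by -1.3 kcal/mol. Among the 116 steps of its class computed alike the median move is -0.7 kcal/mol; between -2.3 kcal/mol and 0.0 kcal/mol lie eight of ten: this step lies inside that span. The class moves by -0.7 kcal/mol in the median, by less than its allowance; on a single step the median may help or not; for a next step of this class computed alike, add the class's median to its barrier at B3LYP/def2-SVP and allow 1.6 kcal/mol either way for the barrier at B3LYP-D3(BJ)/def2-SVP: in the class itself that held for eight of ten or more of the steps. This step's own barriers, 51.5 kcal/mol at B3LYP/def2-SVP and 50.2 kcal/mol at B3LYP-D3(BJ)/def2-SVP, differ by 1.3 kcal/mol; the class's median added gives a sum of 50.8 kcal/mol, 0.6 kcal/mol away: within the allowance. The 116 steps counted include this step.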